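`[CH2:2]=[O+:8][O-:3].COc1cccc([CH:4]=[CH2:7])c1>>COc1cccc([C@H:4]2[O:3][O:8][CH2:2][CH2:7]2)c1`

`[CH2:2]=[O+:8][O-:3].CN(C)C(=O)[CH:4]=[CH2:7]>>CN(C)C(=O)[C@H:4]1[O:3][O:8][CH2:2][CH2:7]1`

The two reactions shown share their class: either one, taken from left to right as drawn, is a 1,3-dipolar cycloaddition of a carbonyl oxide to an alkene.

Single change between the two structures: the group on C4, a 3-methoxyphenyl group in the 3-methoxyphenyl member and a dimethylcarbamoyl group in the dimethylcarbamoyl member. Left-hand side, both members: the carbonyl oxide, with C2 double-bonded to O8, the positive charge on O8 and the negative charge on O3, plus an alkene with its double bond between C4 and C7, C7 being the methylene end. Right-hand side: one molecule, a saturated five-membered ring running C4, O3, O8, C2, C7 and back to C4, with both formal charges gone. Two bonds form: C2-C7 and O3-C4. C2-O8 drops to a single bond, and C7-C4 drops to a single bond. No bond is gone outright. Where the group sits: directly on C4, an atom whose bonds change, on both sides of the arrow. On the left C4 is an alkene carbon; on the right it is a ring carbon bonded to O3 and C7. In the 3-methoxyphenyl member an aromatic ring carbon is bonded to C4, and the methoxy group stands further off, meta to that carbon. In the dimethylcarbamoyl member the carbonyl carbon is bonded to C4, and the nitrogen with its two methyl groups stands one atom further off.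

Only the medium changes; the reaction energies stay electronic and at B3LYP-D3(BJ)/def2-SVP; a reaction energy is, for both members, the difference between the separate, relaxed molecules of the two sides, left-hand side subtracted from right-hand side; lower means more negative or less positive, and a lower member is named only where the two differ by more than 1.0 kcal/mol; the four numbers rest on the structures optimised in the gas phase.

The 3-methoxyphenyl member has a reaction energy of -66.4 kcal/mol in the gas phase, the dimethylcarbamoyl member one of -68.8 kcal/mol; the dimethylcarbamoyl member's reaction energy is the lower of the two, by 2.4 kcal/mol.

In a conductor-like polarizable continuum model of toluene the reaction energy of the 3-methoxyphenyl member is -63.9 kcal/mol and that of the dimethylcarbamoyl member -65.7 kcal/mol; the two differ by 1.8 kcal/mol, with the dimethylcarbamoyl member the lower.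

The difference, the dimethylcarbamoyl member's reaction energy less the 3-methoxyphenyl member's, is itself a reaction energy: that of a formal exchange, the dimethylcarbamoyl member's reaction run forwards and the 3-methoxyphenyl member's run backwards.

On going from the gas phase to the conductor-like model of toluene the reaction energy of the 3-methoxyphenyl member shifts by +2.5 kcal/mol, the one of the dimethylcarbamoyl member by +3.1 kcal/mol; with its sign, the difference is -2.4 kcal/mol before and -1.8 kcal/mol after the change, 0.6 kcal/mol apart.

In this class, where 196 pairs of 175 reactions are counted, the median sizes are 2.3 kcal/mol for the shift of a reaction energy and 0.3 kcal/mol for the change of a difference; in eight pairs out of ten the change stays at 0.6 kcal/mol or less; a lower member can be named in the gas phase in 136 pairs: in the conductor-like model of toluene the same member is lower in 130, the other in none, and the call is too close in 6; this pair is part of that count.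

On a further pair from this class, take the difference in the conductor-like model of toluene to be its value in the gas phase: within 0.6 kcal/mol of that value eight times out of ten; the ranking is kept in 130 of 136 ranked pairs; for a single reaction energy the median shift is 2.3 kcal/mol, two times the difference's 0.3 kcal/mol or more; the counts compare one setting with the other and give no verdict on the continuum model.

The rule, applied to this pair, misses by 0.6 kcal/mol, within the 0.6 kcal/mol allowed; the dimethylcarbamoyl member stays the lower member, in the gas phase and in the conductor-like model of toluene.

How often such an estimate holds was counted on some computed cases of the class; for further cases it may hold less often.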